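The ring of atoms in which the bonds change can be read from the labels in `O=[N+]([O-])/[CH:5]=[CH:2]/[CH:9]=[CH2:4].C/[N:7]=[CH:6]/C1OCCO1>>C[N:7]1[CH2:4][CH:9]=[CH:2][C@@H:5]([N+](=O)[O-])[C@@H:6]1C1OCCO1`: at the saddle point it holds six atoms, C4, C9, C2, C5, C6 and N7, and its shape in the calculation is exo.

What do the two reactants bring to that ring? In the first, the chain runs C5, C2, C9, C4, with the nitro group on C5 and a methylene end at C4. In the second, N7 carries a methyl group and is doubly bonded to C6, and C6 carries a ring of three carbons and two oxygens. The step drawn here, read from left to right, is a hetero-Diels-Alder reaction of a diene with a heterodienophile.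

Which bonds change on the way to the product? C5-C6 forms and C4-N7 forms, and these two new bonds close the ring of the product. C6-N7 drops to a single bond. In the chain, C5-C2 drops to a single bond, C9-C4 drops to a single bond, and C2-C9 rises to a double bond.

Where do the structures come from? The saddle point and the minima on both sides were optimised at B3LYP-D3(BJ)/def2-SVP. Each further level, B3LYP/6-31G(d) and then ωB97X-D/def2-SVP, is a single point on those geometries.

How high is the barrier at each of these levels, and how much energy separates the two sides of the step? For what comes next, unless the sentence names something else, read every energy as electronic energy at B3LYP-D3(BJ)/def2-SVP in the gas phase and every barrier as measured from the separated molecules.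

The calculation gives a barrier of 7.0 kcal/mol at B3LYP-D3(BJ)/def2-SVP in the gas phase, in electronic energy, above the separated molecules. The first single point returns a barrier of 20.2 kcal/mol at B3LYP/6-31G(d)//B3LYP-D3(BJ)/def2-SVP in the gas phase, in electronic energy, above the separated molecules. The second single point comes to a barrier of 10.6 kcal/mol at ωB97X-D/def2-SVP//B3LYP-D3(BJ)/def2-SVP in the gas phase, in electronic energy, above the separated molecules.

Now the reaction energies, from the two reactants on the left to the product on the right. The optimised structures yield a -38.7 kcal/mol reaction energy at B3LYP-D3(BJ)/def2-SVP in the gas phase, in electronic energy, between the separate, relaxed molecules of the two sides. For the first single point the figure is a -23.0 kcal/mol reaction energy at B3LYP/6-31G(d)//B3LYP-D3(BJ)/def2-SVP in the gas phase, in electronic energy, between the separate, relaxed molecules of the two sides. The second single point arrives at a -46.3 kcal/mol reaction energy at ωB97X-D/def2-SVP//B3LYP-D3(BJ)/def2-SVP in the gas phase, in electronic energy, between the separate, relaxed molecules of the two sides.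

How far does each single-point barrier lie from the barrier at the level of the geometry? Taking the levels in the same order, with B3LYP-D3(BJ)/def2-SVP as the reference, B3LYP/6-31G(d)//B3LYP-D3(BJ)/def2-SVP gives a barrier, counted from the separated molecules, that is 13.2 kcal/mol higher, in electronic energy in the gas phase. For the remaining level, with B3LYP-D3(BJ)/def2-SVP as the reference, ωB97X-D/def2-SVP//B3LYP-D3(BJ)/def2-SVP gives a barrier, counted from the separated molecules, that is 3.6 kcal/mol higher, in electronic energy in the gas phase. Outside that comparison, ωB97M-V/def2-TZVP, which benchmarks usually find more accurate, gives this step a barrier of 16.2 kcal/mol and a reaction energy of -37.2 kcal/mol on the same geometries.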